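The forecaster could see the structures, the bonds that change, the level, the medium and what was asked; it could see no number from the calculation. The reaction as drawn is `CCOC(=O)[C@@H:7](C(C)C)[C:2](=O)[N:9]=[N+:3]=[N-:6]>>CCOC(=O)[C@@H:7](C(C)C)[N:9]=[C:2]=O.[N:3]#[N:6]`. The step drawn here, read from left to right, is a Curtius rearrangement.

What does the drawing show? C2 carries C7, an oxygen and the azide chain, which runs N9, N3, N6. C7 bears the ester group, the isopropyl group and a hydrogen. C7-N9 forms, C7-C2 breaks and N9-N3 breaks, so N3 and N6 leave as dinitrogen while N9 stays on C2.

How high should the barrier be? The forecaster reasoned that the isopropyl branch would help the migration of C7. It argued that this branch would stabilise a partial positive character on C7. The ester group should work against the migration. The forecaster concluded that the two effects would roughly cancel. The barrier should then be close to that of a plain alkyl analogue.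

And how should the transition state look? The forecaster expected C7-N9 to stay long there. It reasoned that the migration would lag slightly behind the loss of nitrogen. N9-N3 would start near a double-bond length and would be stretched at the transition state. The forecaster judged that the forming bond would be far from its final length, while the breaking bonds would be stretched but unbroken. It concluded that the transition state would be central.

Does the path pause anywhere on the way? The path runs in one stage.

What does the step cost? Unless something else is named, an energy here is an electronic energy at ωB97M-V/def2-TZVP on geometries from B3LYP-D3(BJ)/def2-SVP in the gas phase, and a barrier is counted from the minimum at the reactant end of the path. The computed step as a whole carries a reaction energy of -55.1 kcal/mol in electronic energy between the minima at the two ends of the path at ωB97M-V/def2-TZVP//B3LYP-D3(BJ)/def2-SVP in the gas phase. For the climb to the saddle point, the calculation gives a barrier of 26.5 kcal/mol in electronic energy above the minimum at the reactant end of the path at ωB97M-V/def2-TZVP//B3LYP-D3(BJ)/def2-SVP in the gas phase. The blind forecast of 28.0 kcal/mol for the barrier in electronic energy above the minimum at the reactant end of the path at ωB97M-V/def2-TZVP//B3LYP-D3(BJ)/def2-SVP in the gas phase came out 1.5 kcal/mol too high, which counts as a hit.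

How long are the changing bonds? For the bond to N3, the calculation has an N9-N3 distance of 1.24 Å at the reactant end of the path, then an N9-N3 distance of 1.81 Å at the transition state. The forecast of 1.55 Å for N9-N3 came out 0.26 Å too short.

The optimised saddle point has a C7-N9 distance of 2.18 Å, and the path closes with a C7-N9 distance of 1.45 Å at the product end of the path. The blind forecast of 2.05 Å for C7-N9 at the transition state came out 0.13 Å too short, which counts as a hit.

The bond that C7 gives up runs from a C7-C2 distance of 1.52 Å at the reactant end of the path to a C7-C2 distance of 1.61 Å at the transition state.

How far have the bonds come at the saddle point? By bond order is meant the Wiberg bond order in the IAO basis, by charge the IAO charge, at B3LYP-D3(BJ)/def2-SVP. The three drawn changes stand at a bond order of 0.16 for C7-N9 at the transition state, a bond order of 0.75 for C7-C2 and a bond order of 0.47 for N9-N3. Beside them the calculation has a bond order of 1.45 for C2-N9 and a bond order of 2.88 for N3-N6. On N3 the calculation has 0.36 e on N3 at the reactant end of the path, then 0.14 e on N3 at the transition state. Put as progress, C7-N9 has covered 15% of the way to its product bond order, and C7-C2 has covered 21% of the way to its product bond order. N9-N3 has covered 67% of the way to its product bond order. At the transition state, C7-N9 is less advanced than N9-N3, and at the transition state, C7-C2 is less advanced than N9-N3. On average the three forming and breaking bonds stand at 35% of their change in bond order at the transition state. The blind forecast that the transition state would be central does not hold: the transition state is early.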